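`COc1ccc([C:7]2=[CH:4][S:9][C@@H:3]2C)cc1>>COc1ccc(/[C:7]([CH:4]=[S:9])=[CH:3]\C)cc1`

`CO[C:7]1=[CH:4][S:9][C@H:3]1C>>CO/[C:7]([CH:4]=[S:9])=[CH:3]\C`

As drawn, from left to right, either reaction is a four-electron ring opening of a 2H-thiete.

Handedness aside, the single change between the two structures is the group on C7: the 4-methoxyphenyl member carries a 4-methoxyphenyl ring on that carbon, and the methoxy member carries a methoxy group, attached through its oxygen. All else is drawn alike, except that the reactants have opposite configurations at C3, a difference that does not affect the barriers. Each reactant is a four-membered ring of C7, C4, S9 and C3, with a double bond between C7 and C4. S9 is the ring's sulfur, bonded to C4 and to C3. C4 bears one hydrogen, and C3 is a stereocentre bearing one hydrogen and a methyl group. In both reactions one bond breaks: S9-C3. In the same step, C7-C3 rises to a double bond, S9-C4 rises to a double bond, and C4-C7 drops to a single bond. C7 is no end of the breaking bond; it is bonded to C3, which is one end of it, and its own two ring bonds change order. Each product is an open chain, a thioaldehyde: C4 is double-bonded to S9 and attached to C7, and C7 is double-bonded to C3, which carries the methyl group.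

At 1.0 kcal/mol or less a gap counts as too close to call; either member's barrier starts from the reactant at its lowest located minimum; the energies in both media rest on the geometries optimised in the gas phase; all barriers here are electronic energies from one level, B3LYP-D3(BJ)/def2-SVP.

In the gas phase, the 4-methoxyphenyl member has a barrier of 22.3 kcal/mol and the methoxy member one of 23.8 kcal/mol; between the two lies a gap of 1.5 kcal/mol, the 4-methoxyphenyl member being the lower.

The barriers in a conductor-like polarizable continuum model of toluene are 21.8 kcal/mol for the 4-methoxyphenyl member and 23.2 kcal/mol for the methoxy member; the gap is 1.4 kcal/mol, and the lower barrier is the 4-methoxyphenyl member's.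

Going from the gas phase to the conductor-like model of toluene, the barrier of the 4-methoxyphenyl member moves by -0.5 kcal/mol, that of the methoxy member by -0.6 kcal/mol; taken as the methoxy member's barrier less the 4-methoxyphenyl member's, the gap is +1.5 kcal/mol in the gas phase and +1.4 kcal/mol in the conductor-like model of toluene, a move of 0.1 kcal/mol.

For the 114 pairs counted in this class, which 91 reactions make up, the same change of medium moves a barrier by 0.6 kcal/mol in the median and a pair's gap by 0.2 kcal/mol, sizes without sign; eight of ten gaps move by 0.5 kcal/mol or less; counted over the 72 pairs whose gap is called in the gas phase: the same order in the conductor-like model of toluene in 69, the other order in none, too close to call in 3; this pair is one of those counted.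

Where a further pair of the class comes in, carry the gap over from the gas phase to the conductor-like model of toluene unchanged and allow 0.5 kcal/mol, which covers eight cases of ten; against a gap's 0.2 kcal/mol, a barrier's own median move is 0.6 kcal/mol: twice as much or more; how true the continuum model is lies outside these numbers.

For this pair the gap's move is 0.1 kcal/mol: within the 0.5 kcal/mol that covers eight cases of ten; the order of the two holds, with the 4-methoxyphenyl member the lower in the gas phase as in the conductor-like model of toluene.

How often such an estimate holds was counted on some computed cases of the class; for further cases it may hold less often.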